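What is the barrier of the step `CC(=O)[C:5](C)=[N+:2]=[N-:9].N#CC[C:4]#[CH:6]>>CC(=O)[C@@:5]1(C)[N:2]=[N:9][CH:6]=[C:4]1CC#N`, and which numbers can stand for that one saddle point?

Two bonds have to be made, C5-C4 and N9-C6. C5-N2 drops to a single bond. C4-C6 goes from a triple bond to a double bond. C5, N2, N9, C6 and C4 end up in a ring of five atoms. C5 keeps its methyl group and its carbonyl group, and C4 carries the cyanomethyl group. The step drawn here, read from left to right, is a 1,3-dipolar cycloaddition of a diazo compound to an alkyne.

How high does the saddle point stand above the two starting molecules? And how does that figure move with the kind of energy, with the level and with the medium?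

Energies are given in electronic energy at ωB97M-V/def2-TZVP//B3LYP-D3(BJ)/def2-SVP in the gas phase and a barrier is counted from the separated molecules, unless something else is named. On that footing the calculation finds a barrier of 15.3 kcal/mol above the separated molecules, in electronic energy at ωB97M-V/def2-TZVP//B3LYP-D3(BJ)/def2-SVP in the gas phase.

Now the kind of energy, one term at a time. The zero-point term comes in first, and the step has a barrier of 16.5 kcal/mol above the separated molecules, in electronic energy with zero-point energy at ωB97M-V/def2-TZVP//B3LYP-D3(BJ)/def2-SVP in the gas phase.

The enthalpy of activation is the heat that must be taken up, at constant pressure, to bring the starting molecules to the saddle point. Here the step shows a barrier of 15.8 kcal/mol above the separated molecules, in enthalpy at ωB97M-V/def2-TZVP//B3LYP-D3(BJ)/def2-SVP in the gas phase. Going from electronic energy to enthalpy at B3LYP-D3(BJ)/def2-SVP in the gas phase moves the barrier, counted from the separated molecules, by 0.5 kcal/mol: the two values count as about the same.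

Free energy comes next, and the harmonic treatment gives a barrier of 29.9 kcal/mol above the separated molecules, in free energy (harmonic, 1 atm) at ωB97M-V/def2-TZVP//B3LYP-D3(BJ)/def2-SVP in the gas phase. The low modes have a treatment of their own, with a barrier of 30.3 kcal/mol above the separated molecules, in free energy (low modes after Grimme, 1 atm) at ωB97M-V/def2-TZVP//B3LYP-D3(BJ)/def2-SVP in the gas phase. The standard state is the remaining choice in this series, and it applies to both treatments. The harmonic one stands at a barrier of 28.0 kcal/mol above the separated molecules, in free energy (harmonic, 1 M) at ωB97M-V/def2-TZVP//B3LYP-D3(BJ)/def2-SVP in the gas phase. The one for low modes stands at a barrier of 28.4 kcal/mol above the separated molecules, in free energy (low modes after Grimme, 1 M) at ωB97M-V/def2-TZVP//B3LYP-D3(BJ)/def2-SVP in the gas phase.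

What happens when only the method changes? On the geometries optimised at B3LYP-D3(BJ)/def2-SVP, the saddle point's and those of the minima on both sides, the barrier in electronic energy above the separated molecules in the gas phase comes to 11.1 kcal/mol at B3LYP-D3(BJ)/def2-SVP, 9.6 kcal/mol at B3LYP-D3(BJ)/6-31G(d), 14.6 kcal/mol at B3LYP-D3(BJ)/def2-TZVP and 15.3 kcal/mol at ωB97M-V/def2-TZVP. Two of these values can also be read as shifts from the level of the geometry. Going from B3LYP-D3(BJ)/def2-SVP to B3LYP-D3(BJ)/6-31G(d)//B3LYP-D3(BJ)/def2-SVP, in electronic energy in the gas phase, lowers the barrier, counted from the separated molecules, by 1.5 kcal/mol. Going from B3LYP-D3(BJ)/def2-SVP to B3LYP-D3(BJ)/def2-TZVP//B3LYP-D3(BJ)/def2-SVP, in electronic energy in the gas phase, raises the barrier, counted from the separated molecules, by 3.5 kcal/mol.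

Last comes the medium, with two continuum models for each of two solvents. Going from the gas phase to a conductor-like polarizable continuum model of toluene at B3LYP-D3(BJ)/def2-SVP, in electronic energy, raises the barrier, counted from the separated molecules, by 1.9 kcal/mol, and going from the gas phase to the SMD (solvation model based on density) continuum model of toluene at B3LYP-D3(BJ)/def2-SVP, in electronic energy, raises the barrier, counted from the separated molecules, by 2.0 kcal/mol. Going from the gas phase to a conductor-like polarizable continuum model of acetonitrile at B3LYP-D3(BJ)/def2-SVP, in electronic energy, raises the barrier, counted from the separated molecules, by 3.6 kcal/mol, and going from the gas phase to the SMD (solvation model based on density) continuum model of acetonitrile at B3LYP-D3(BJ)/def2-SVP, in electronic energy, raises the barrier, counted from the separated molecules, by 3.3 kcal/mol.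

Where does the step lead? The step ends with a -44.9 kcal/mol reaction energy between the minima at the two ends of the path, in electronic energy at ωB97M-V/def2-TZVP//B3LYP-D3(BJ)/def2-SVP in the gas phase. The calculation also reports a -40.2 kcal/mol reaction energy between the minima at the two ends of the path, in electronic energy at B3LYP-D3(BJ)/def2-SVP in the gas phase.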